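`[H]/N=[C:6](/[O:3]C)[CH2:7][C:2](=O)[N:5]=[CH2:9]`

Let us draw the ring in which the bonds change: at the saddle point the reacting atoms O3, C6, C7, C2, N5 and C9 form a ring of six. We start from `[H]/N=[C:6](/[O:3]C)[CH2:7][C:2](=O)[N:5]=[CH2:9]`. The methoxy oxygen O3 hangs on C6, the carbon that also carries the imine nitrogen. C6 is joined to the methylene C7, C7 to the carbonyl carbon C2, C2 to N5, and N5 ends in the terminal methylene C9. Going round once we meet every atom that matters.

Now we walk the bonds. C9-O3 forms, and with that the methoxy group arrives on the methylene end. C6-O3 breaks, and C7-C2 breaks, so the chain comes apart into two molecules. C9-N5 drops to a single bond, C2-N5 rises to a double bond, and C7-C6 rises to a double bond. On one side we are left with `C=C=N`, on the other with `COCN=C=O`. One bond forms, two break, and all of it is written as a single step.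

Before we put any energy on the board, we fix our convention: the level is B3LYP-D3(BJ)/def2-SVP in the gas phase and the energies are given in electronic energy, unless something else is named; a barrier is counted from the minimum at the reactant end of the path. The saddle point and the minima on both sides were optimised there, and every other level is a single point on those structures.

What do we want to know? How high is the barrier at the geometry's own level? What do the other levels make of the same saddle point, and which way does each of them move the number?

For the barriers we go through the levels one name after another: keeping the structures of the saddle point and of the minima on both sides as B3LYP-D3(BJ)/def2-SVP gave them, the barrier in electronic energy above the minimum at the reactant end of the path in the gas phase is 55.3 kcal/mol at B3LYP-D3(BJ)/def2-SVP, 57.2 kcal/mol at B3LYP/def2-SVP, 58.3 kcal/mol at M06-2X/def2-TZVP and 59.7 kcal/mol at ωB97M-V/def2-TZVP.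

The reaction energies get their own corner of the board. At the geometry's own level the calculation finds a 20.4 kcal/mol reaction energy in electronic energy between the minima at the two ends of the path at B3LYP-D3(BJ)/def2-SVP in the gas phase. With the dispersion term taken away we have a 20.3 kcal/mol reaction energy in electronic energy between the minima at the two ends of the path at B3LYP/def2-SVP//B3LYP-D3(BJ)/def2-SVP in the gas phase. Next comes a 19.1 kcal/mol reaction energy in electronic energy between the minima at the two ends of the path at M06-2X/def2-TZVP//B3LYP-D3(BJ)/def2-SVP in the gas phase. The fourth entry is a 22.6 kcal/mol reaction energy in electronic energy between the minima at the two ends of the path at ωB97M-V/def2-TZVP//B3LYP-D3(BJ)/def2-SVP in the gas phase.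

Now the shifts in the barrier, in the same order of levels. On the dispersion term, at B3LYP-D3(BJ)/def2-SVP, in electronic energy, the D3(BJ) dispersion term lowers the barrier, counted from the minimum at the reactant end of the path, by 1.9 kcal/mol. Then, in electronic energy in the gas phase, the change from B3LYP-D3(BJ)/def2-SVP to M06-2X/def2-TZVP//B3LYP-D3(BJ)/def2-SVP raises the barrier, counted from the minimum at the reactant end of the path, by 3.0 kcal/mol. And for the remaining level, in electronic energy in the gas phase, the change from B3LYP-D3(BJ)/def2-SVP to ωB97M-V/def2-TZVP//B3LYP-D3(BJ)/def2-SVP raises the barrier, counted from the minimum at the reactant end of the path, by 4.4 kcal/mol.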